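Which bonds change, in what sequence, and how high is the barrier in the step `C[C:3](=[O:5])/[CH:4]=[CH:7]/Cl.CCO[C:9](C)=[CH2:6]>>CCO[C@@:9]1(C)[O:5][C:3](C)=[CH:4][C@@H:7](Cl)[CH2:6]1`?

C3 carries a methyl group and the carbonyl oxygen O5, and C4 links it to C7, which carries the chlorine. In the other partner, C9 carries a methyl group and the ethoxy group, and C6 is its methylene end. Two bonds form, C7-C6 and O5-C9. In the drawn structures C3-O5, C7-C4 and C6-C9 each drop to a single bond, and C4-C3 rises to a double bond. The drawn product holds a ring of six atoms. The transition state is exo, and C3, C4, C7, C6, C9 and O5 form its ring of six atoms. Endo and exo go by the alkene's methyl group here, and not by its ether group.

The step drawn here, read from left to right, is a hetero-Diels-Alder reaction of a heterodiene with an alkene.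

From the structures one would expect C6 to be the nucleophilic end of the enol ether. C7 should be the electrophilic end of its partner because it stands beta to the carbonyl and bears the chlorine. The forecaster expected C7-C6 to form earlier than O5-C9, with charge carried onto C9 and then captured by O5. It reasoned that both bonds should form smoothly after a single saddle, so the path should run in one stage. The forecaster concluded that a strongly exothermic step of this kind should have an early transition state. The forecaster judged that the push-pull pairing should make the step moderately easy.

The level is B3LYP-D3(BJ)/def2-SVP in the gas phase, the energies are given in electronic energy and a barrier is counted from the complex of the two partners, unless something else is named. Bond orders are Wiberg bond orders in the IAO basis. The bonds to watch along the path are C7-C6 and O5-C9. Once 3% of the stretch of the path in which the bonds change lies behind, the electronic energy at B3LYP-D3(BJ)/def2-SVP in the gas phase has come to 7.3 kcal/mol above the complex of the two partners; C7-C6 measures 2.51 Å (bond order 0.10), O5-C9 measures 2.73 Å (0.02).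

Where does the transition state lie? The transition state comes at 34% of the stretch of the path in which the bonds change. The blind forecast that the transition state would be early holds: early or late is judged here by the bond orders: on average the two forming bonds have come 33% of their way at the transition state (early under 40%, late over 60%), which makes it early; the place on the way, in per cent of the stretch, is a second measure.

How high is the barrier? The calculation gives a barrier that comes to 19.9 kcal/mol in electronic energy above the complex of the two partners at ωB97M-V/def2-TZVP//B3LYP-D3(BJ)/def2-SVP in the gas phase. The path's own energies yield a barrier that comes to 15.5 kcal/mol in electronic energy above the complex of the two partners at B3LYP-D3(BJ)/def2-SVP in the gas phase. The blind forecast of 15.0 kcal/mol for the barrier in electronic energy above the complex of the two partners at B3LYP-D3(BJ)/def2-SVP in the gas phase turned out 0.5 kcal/mol too low, which counts as a hit.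

Do the two new bonds change together or one after the other? The blind forecast that C7-C6 would change before O5-C9 along the path holds: along the path O5-C9 lags behind C7-C6. C7-C6 has made half of its change by 33% of the stretch of the path in which the bonds change, and O5-C9 has made half of its change by 70% of that stretch.

In how many stages do the bonds change? The blind forecast that the path would run in one stage holds: along the path the bonds change in one stage.

The bonds to read next are again C7-C6 and O5-C9. Once 97% of the stretch of the path in which the bonds change lies behind, the electronic energy at B3LYP-D3(BJ)/def2-SVP in the gas phase has come to 13.9 kcal/mol below the complex of the two partners; C7-C6 measures 1.53 Å (bond order 0.99), O5-C9 measures 1.62 Å (0.77). At 97% of that stretch the path is not yet at its end: the energy there lies 12.8 kcal/mol above the minimum at the product end of the path. The step carries a reaction energy of -26.7 kcal/mol in electronic energy between the minima at the two ends of the path at B3LYP-D3(BJ)/def2-SVP in the gas phase.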